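In the nitrone `[CH2:8]=[N+:2]([O-:6])C1CC1` a cyclopropyl group sits on N2, and in `C=[N+]([O-])c1ccccc1` a phenyl group sits on the same atom; the two differ in nothing else. Each adds across the ring alkene of `O=C1[CH:3]=[CH:9]CO1`, where C3 is bonded to the carbonyl carbon and C9 to the ring methylene. For the cyclopropyl member the reaction is drawn as `C1CC1[N+:2](=[CH2:8])[O-:6].O=C1OC[CH:9]=[CH:3]1>>O=C1OC[C@H:9]2[CH2:8][N:2](C3CC3)[O:6][C@@H:3]12`. C8-C9 forms and O6-C3 forms, while C8-N2 drops to a single bond and C9-C3 drops to a single bond. N2 takes on no new bond, but it is joined to C8 and to O6, the two nitrone atoms that do. The varied group therefore stands next to both of these atoms.

The forecaster reasoned that the carbonyl conjugated with the alkene would leave the alkene electron-poor. It reasoned that the filled orbital of the nitrone would donate into the empty orbital of the alkene. The forecaster expected a cyclopropyl group to push electron density toward nitrogen and to drain none away by conjugation. The forecaster mistakenly thought that a phenyl group would spread the nitrone's charge and filled orbital over the ring; a phenyl on N2, the middle atom of the dipole, is only cross-conjugated and is attached near a node of that orbital. On the forecaster's premise, the phenyl nitrone should be a weaker partner for the alkene. The forecaster argued from the same premise that some of this conjugation energy would have to be paid back as the bonds form. The forecaster concluded that the cyclopropyl member would have the lower barrier, and it guessed a figure for the gap.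

Barriers are counted from the separated molecules; unless something else is named they are given in electronic energy, in the gas phase, at ωB97M-V/def2-TZVP//B3LYP-D3(BJ)/def2-SVP. On the ordering of the two members, the blind forecast that the cyclopropyl member would have the lower barrier does not hold: the barrier in electronic energy above the separated molecules at ωB97M-V/def2-TZVP//B3LYP-D3(BJ)/def2-SVP in the gas phase for the cyclopropyl member, 12.7 kcal/mol, is higher than that for the phenyl member, 8.7 kcal/mol. The blind forecast of 2.5 kcal/mol for the gap by which the cyclopropyl member would lie below the other, both barriers taken in electronic energy above the separated molecules at ωB97M-V/def2-TZVP//B3LYP-D3(BJ)/def2-SVP in the gas phase, came out 6.5 kcal/mol too large. Set side by side in the calculation, the barrier in electronic energy above the separated molecules at ωB97M-V/def2-TZVP//B3LYP-D3(BJ)/def2-SVP in the gas phase of the cyclopropyl member lies 4.0 kcal/mol above that of the phenyl member.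

Each transition state is endo, and in each the reacting atoms form a ring of five atoms. By bond order is meant the Wiberg bond order in the IAO basis, by charge the IAO charge, at B3LYP-D3(BJ)/def2-SVP. The group on N2 directs attention to the two forming bonds, C8-C9 and O6-C3. For the cyclopropyl member, C8-C9 is further along than O6-C3 at the transition state of the cyclopropyl member. The transition state is early in both members. The next question concerns the progress of these bonds and the charges at their ends. The two members are about the same in the mean share of their change in bond order that the two forming bonds have made, the charge on C8, the charge on O6, the charge on C9 and the charge on C3, all at the transition state. How evenly the two bonds change is a separate matter: the synchronicity at the transition state of the phenyl member, 0.78, is larger than that at the transition state of the cyclopropyl member, 0.72.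

The step ends at the adducts `O=C1OC[C@H]2CN(C3CC3)O[C@@H]12` and `O=C1OC[C@@H]2CN(c3ccccc3)O[C@H]12`. The reaction energy in electronic energy between the separate, relaxed molecules of the two sides at ωB97M-V/def2-TZVP//B3LYP-D3(BJ)/def2-SVP in the gas phase for the cyclopropyl member, -30.3 kcal/mol, is higher than that for the phenyl member, -33.6 kcal/mol. A second pair of barriers closes the comparison: the barrier in electronic energy above the separated molecules at B3LYP-D3(BJ)/def2-SVP in the gas phase for the phenyl member, 1.4 kcal/mol, is lower than that for the cyclopropyl member, 5.5 kcal/mol.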